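`CC[C:4]#[N+:6][O-:7].CO[C:2]#[CH:9]>>CC[c:4]1[n:6][o:7][c:2](OC)[cH:9]1`

`CC[C:4]#[N+:6][O-:7].C[C:2]#[CH:9]>>CC[c:4]1[n:6][o:7][c:2](C)[cH:9]1`

The pair shown is made of two reactions of a single class: each time, from left to right as drawn, a 1,3-dipolar cycloaddition of a nitrile oxide to an alkyne.

One group separates the two reactions: the methoxy member has a methoxy group on C2 where the methyl member has a methyl group. On the left-hand side of each stand two molecules: the nitrile oxide, with its chain C4, N6, O7 and an ethyl group on C4, and the alkyne, with C2 triply bonded to C9, which carries a hydrogen. On the right-hand side of each stands one molecule, a ring of five atoms: C4, N6, O7, C2, C9. The right-hand side has two bonds that the left-hand side has not, C4-C9 and O7-C2. Neither member breaks a bond as drawn; C4-N6 and C9-C2, triple on the left-hand side, are double in the ring, and the formal charges on N6 and O7 are gone. The changed group sits on C2 on both sides: directly on an atom of the new O7-C2 bond, and on one end of C9-C2.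

Gas phase and electronic energy are common to the four reaction energies; for both members the reaction energy is taken between the separate, relaxed molecules of the two sides, right-hand side less left-hand side; the structures of reactants and products were optimised once, at B3LYP-D3(BJ)/def2-SVP, and both levels use them; two reaction energies within 1.0 kcal/mol of each other are too close to call; otherwise the more negative one is named as the lower.

At B3LYP/def2-SVP the methoxy member shows a reaction energy of -85.7 kcal/mol, the methyl member one of -76.6 kcal/mol; the difference comes to 9.1 kcal/mol, and the lower value belongs to the methoxy member.

At B3LYP-D3(BJ)/def2-SVP, -90.6 kcal/mol is computed as the reaction energy of the methoxy member, -81.6 kcal/mol as that of the methyl member: the methoxy member is lower in reaction energy by 9.0 kcal/mol.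

On paper, the methyl member's reaction forwards and the methoxy member's backwards add up to an exchange, whose energy is the methyl member's reaction energy less the methoxy member's.

Putting B3LYP-D3(BJ)/def2-SVP in place of B3LYP/def2-SVP shifts the methoxy member's reaction energy by -4.9 kcal/mol and the methyl member's by -5.0 kcal/mol; the difference was +9.1 kcal/mol and becomes +9.0 kcal/mol: a change of 0.1 kcal/mol.

In this class, where 245 pairs of 172 reactions are counted, signs aside, the median is 6.4 kcal/mol for a reaction energy's shift and 0.4 kcal/mol for a difference's change, and 0.9 kcal/mol bounds the change in eight pairs out of ten; ranking is possible at B3LYP/def2-SVP for 162 pairs: at B3LYP-D3(BJ)/def2-SVP the ranking comes out the same in 144, opposite in none, too close to call in 18; the pairs counted for the class include this pair.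

In the case of one more pair from this class, the difference at B3LYP-D3(BJ)/def2-SVP can be put equal to the one at B3LYP/def2-SVP, a rule that is off by 0.9 kcal/mol or less eight times out of ten; of the 162 ranked pairs the ranking survives in 144; one reaction energy alone shifts by 6.4 kcal/mol in the median, at least double the 0.4 kcal/mol of a difference; the accuracy of either level is not what these counts test.

This pair: a change of 0.1 kcal/mol in the difference, within the 0.9 kcal/mol that covers eight pairs in ten; at B3LYP/def2-SVP as at B3LYP-D3(BJ)/def2-SVP, the lower reaction energy belongs to the methoxy member.

How often such an estimate holds was counted on some computed cases of the class; for further cases it may hold less often.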